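How far do I correct the reaction energy of a step like this one, and which way?

Take the ring of five reacting atoms in the step as drawn: `CC[N+:6](=[CH2:5])[O-:2].CS(=O)(=O)[C:9]#[N:8]>>CC[N:6]1[CH2:5][N:8]=[C:9](S(C)(=O)=O)[O:2]1`. The step drawn here, read from left to right, is a 1,3-dipolar cycloaddition of a nitrone to a cyano group.

On the left stand two molecules. The nitrone has C5, a methylene end, double-bonded to N6, which carries a formal positive charge. O2, bonded to N6, carries a formal negative charge, and an ethyl group sits on N6. The second molecule holds the cyano group, a triple bond between C9 and N8, and a methylsulfonyl group sits on C9. On the right stands one molecule, a neutral five-membered ring with one oxygen, two nitrogens and two carbons. Two bonds are new there: C5-N8 joins the methylene end of the nitrone to the nitrogen of the cyano group, and O2-C9 joins the oxygen of the nitrone to the carbon of the cyano group. C5-N6 drops to a single bond. N8-C9 drops to a double bond. The formal charges on N6 and O2 are gone.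

Throughout this class two molecules become one; energies, geometries and harmonic frequencies alike come from B3LYP-D3(BJ)/def2-SVP, gas phase; for both reaction energies the reactant side's energy is taken off the product side's: a difference between the separate, relaxed molecules of the two sides. The electronic reaction energy of this step, -35.1 kcal/mol, becomes -31.3 kcal/mol with zero-point energy: the correction amounts to +3.8 kcal/mol. The correction is a change in zero-point energy, the energy that every vibration keeps even at absolute zero: where two molecules join, part of their translation and rotation turns into new vibrations, which add to the product side's zero-point energy. Across all classes, over 22,029 computed steps in which two molecules become one (none larger than 28 non-hydrogen atoms), the corrections centre on a median of +4.5 kcal/mol, with four in five between +3.4 kcal/mol and +5.6 kcal/mol; where no class is known, add 4.5 kcal/mol to the electronic reaction energy and keep a margin of 1.1 kcal/mol. That count is mostly of cycloadditions, though, and a whole class of any kind can lie outside its margin. Counting this class alone, 67 steps give a median correction of +3.6 kcal/mol, four in five between +3.3 kcal/mol and +3.8 kcal/mol; this step's own correction lies at the upper end of that range. To estimate the reaction energy with zero-point energy of a further step of this class, add 3.6 kcal/mol to its electronic reaction energy and allow 0.3 kcal/mol, that range's farthest reach from its median; both margins are on the correction between the two kinds of energy, neither on the level's own error. This step by the coarser rule: -30.6 kcal/mol, against -31.3 kcal/mol from the calculation, a gap of 0.7 kcal/mol, inside that rule's margin of 1.1 kcal/mol. The class's rule yields -35.1 kcal/mol plus 3.6 kcal/mol, that is -31.5 kcal/mol, and leaves 0.2 kcal/mol to the computed -31.3 kcal/mol: inside the class's margin of 0.3 kcal/mol; the nearer estimate is the class's.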